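The question is what the halogen on the ketene does to the barrier of its cycloaddition to `[O:4]=[CH:8]c1cccc([N+](=O)[O-])c1`, with bromine in one member and fluorine in the other. As drawn, the bromo member starts from `O=[C:1]=[CH:9]Br` and the fluoro member from `O=[C:1]=[CH:9]F`. The halogen sits directly on C9, an atom that gains a bond: C9-C8 forms. C9 is joined to C1, the central ketene carbon, and C1-O4 forms. The aldehyde supplies C8, which carries the nitroaryl ring, and its oxygen O4. C9-C1 and C8-O4 each drop to a single bond. Both members close a four-membered lactone ring.

The forecaster reasoned that negative charge would collect on C9. The forecaster argued that the lone pairs of fluorine would repel that charge and, mistakenly, that they would lower the starting energy of the ketene, though fluorine is known to destabilise a ketene. The forecaster thought that bromine would spread the charge over its large electron cloud and would donate less into the ketene. The forecaster concluded that the bromo member would have the lower barrier and would lie below the fluoro member by a stated gap.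

The level is ωB97M-V/def2-TZVP//B3LYP-D3(BJ)/def2-SVP in the gas phase and the energies are given in electronic energy, unless something else is named; a barrier is counted from the separated molecules. On the direction of the effect, the blind forecast that the bromo member would have the lower barrier does not hold: the barrier in electronic energy above the separated molecules at ωB97M-V/def2-TZVP//B3LYP-D3(BJ)/def2-SVP in the gas phase for the bromo member, 18.7 kcal/mol, is higher than that for the fluoro member, 11.8 kcal/mol. The blind forecast of 2.0 kcal/mol for the gap by which the bromo member would lie below the other, both barriers taken in electronic energy above the separated molecules at ωB97M-V/def2-TZVP//B3LYP-D3(BJ)/def2-SVP in the gas phase, came out 8.9 kcal/mol too large. In the calculation, the barrier in electronic energy above the separated molecules at ωB97M-V/def2-TZVP//B3LYP-D3(BJ)/def2-SVP in the gas phase of the bromo member lies 6.9 kcal/mol above that of the fluoro member.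

Now the two transition states, for which the charges are IAO charges and the bond orders are of Wiberg's kind, in the IAO basis, at B3LYP-D3(BJ)/def2-SVP. The halogen stands on C9. The next bond to ask about is C9-C8. The optimised structures have C9-C8 measuring 2.54 Å at the transition state of the bromo member and C9-C8 measuring 2.57 Å at the transition state of the fluoro member. The other forming bond is C1-O4. Here C1-O4 at the transition state of the bromo member, 1.64 Å, is shorter than that bond at the transition state of the fluoro member, 1.76 Å. C1-O4 is further along than C9-C8 at the transition state of the bromo member. The transition state is early in both members.

Then the charges, beginning with the atom that bears the halogen: the charge on C9 at the transition state of the fluoro member, -0.04 e, is more positive than that at the transition state of the bromo member, -0.40 e. On its neighbour in the ketene, the charge on C1 at the transition state of the fluoro member, 0.40 e, is more negative than that at the transition state of the bromo member, 0.44 e. On the aldehyde side, the charge on C8 at the transition state of the fluoro member, 0.20 e, and that at the transition state of the bromo member, 0.19 e, are about the same.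

The step ends in the lactone, and the reaction energy in electronic energy between the separate, relaxed molecules of the two sides at ωB97M-V/def2-TZVP//B3LYP-D3(BJ)/def2-SVP in the gas phase for the fluoro member, -41.6 kcal/mol, is lower than that for the bromo member, -33.2 kcal/mol.

Does the C1-O4 distance at the transition state go along with the barrier in this pair?

In this pair the lower barrier in electronic energy above the separated molecules at ωB97M-V/def2-TZVP//B3LYP-D3(BJ)/def2-SVP in the gas phase goes with the longer C1-O4 distance at the transition state.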